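A: Read the drawing first: `C/[N:7]=[CH:2]/[O:1][c:5]1ncc(C2CC2)cn1>>C[N:7]([CH:2]=[O:1])[c:5]1ncc(C2CC2)cn1`. C5 sits in the pyrimidine ring between the two ring nitrogens and carries O1. O1 is bonded to C2, a carbon bearing one hydrogen, and C2 is double-bonded to N7, which bears a methyl group.

B: What has to change?

A: C5-N7 forms and C5-O1 breaks. O1-C2 rises to a double bond, and C2-N7 drops to a single bond.

B: And what separates the two members?

A: The ring carbon opposite C5 bears a cyclopropyl group in `C/N=C/Oc1ncc(C2CC2)cn1` and a methoxymethyl group in `C/N=C/Oc1ncc(COC)cn1`.

B: Does either group touch a reacting atom?

A: Neither group sits on a reacting atom or next to one.

B: What would one expect from the structures alone?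

A: The forecaster pictured C5 taking on added electron density as N7 attacks. The cyclopropyl group should push density toward C5 through the ring and work against that. The methoxymethyl group should offer only a weak inductive pull from its oxygen, and that pull should leave the ring slightly better able to accept N7. The forecaster expected the methoxymethyl member to have the lower barrier by a narrow margin. The setting, unless another is named: electronic energy, ωB97M-V/def2-TZVP//B3LYP-D3(BJ)/def2-SVP, the gas phase, with a barrier measured from the reactant at its lowest located minimum. The blind forecast that the methoxymethyl member would have the lower barrier holds: the barrier in electronic energy above the reactant at its lowest located minimum at ωB97M-V/def2-TZVP//B3LYP-D3(BJ)/def2-SVP in the gas phase for the cyclopropyl member, 37.1 kcal/mol, is higher than that for the methoxymethyl member, 35.3 kcal/mol.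

B: How far apart do the two barriers stand?

A: In the calculation, the barrier in electronic energy above the reactant at its lowest located minimum at ωB97M-V/def2-TZVP//B3LYP-D3(BJ)/def2-SVP in the gas phase of the cyclopropyl member lies 1.8 kcal/mol above that of the methoxymethyl member. The blind forecast of 1.2 kcal/mol for the gap by which the methoxymethyl member would lie below the other, both barriers taken in electronic energy above the reactant at its lowest located minimum at ωB97M-V/def2-TZVP//B3LYP-D3(BJ)/def2-SVP in the gas phase, came out 0.6 kcal/mol too small, which counts as a hit.

B: Now the transition states: what of C5-N7, and then C5-O1?

A: The bond orders are of Wiberg's kind, in the IAO basis and the charges are IAO charges, at B3LYP-D3(BJ)/def2-SVP. The two members are about the same in the share of its change in bond order that C5-N7 has made, the share of its change in bond order that C5-O1 has made, the charge on C5, the charge on O1 and the charge on N7, all at the transition state.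

B: Where on the path does each saddle point stand?

A: The transition state is central in both members.

B: And where does the step end?

A: For the overall step, the reaction energy in electronic energy between the reactant and the product, each at its lowest located minimum at ωB97M-V/def2-TZVP//B3LYP-D3(BJ)/def2-SVP in the gas phase for the methoxymethyl member, -23.9 kcal/mol, and that for the cyclopropyl member, -23.7 kcal/mol, are about the same.

B: What about the level of the geometries themselves?

A: In that calculation, the barrier in electronic energy above the reactant at its lowest located minimum at B3LYP-D3(BJ)/def2-SVP in the gas phase for the methoxymethyl member, 34.2 kcal/mol, is lower than that for the cyclopropyl member, 35.6 kcal/mol.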